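The question: which bonds change in the step `C[Si](C)(C)Cc1cc[n:8][c:4]([N:3]=[N+:2]=[N-:5])c1>>C[Si](C)(C)Cc1cc[n:8]2[c:4](c1)[n:3][n:2][n:5]2`, and what barrier does the calculation give for it? The step drawn here, read from left to right, is an azide-tetrazole ring closure.

One bond has to be made, N8-N5, and no bond has to be broken. C4-N3 gains double-bond character. N2-N5 is drawn double in the reactant and as a ring bond in the product.

The reactant is a pyridine. Its six-membered ring holds five carbons and one nitrogen, N8. C4 stands next to N8 and carries the azide group through N3. The azide group is a chain of three nitrogens: N3 is bonded to C4, N2 stands in the middle with a formal positive charge, and N5 stands at the end with a formal negative charge. As drawn, a double bond joins N3 to N2 and another joins N2 to N5. N5 has no bond to the ring in the reactant, and N8 bears two ring neighbours and no substituent. The ring carbon opposite N8 carries a trimethylsilylmethyl group: a methylene attached to the ring and to a silicon that bears three methyl groups. Each of the other three ring carbons carries one hydrogen.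

The product as drawn has no formal charges. Its new ring has five members, four nitrogens and one carbon: N8, C4, N3, N2 and N5. N8 now bears N5 beside its two ring neighbours, and N5 is bonded to N2 and N8. The new ring shares C4 and N8 with the six-membered ring, which still carries the trimethylsilylmethyl group.

The geometries come from B3LYP-D3(BJ)/def2-SVP; the barriers, electronic energies in the gas phase, count from the reactant at its lowest located minimum. -0.4 kcal/mol: by so much this step's barrier moves from B3LYP-D3(BJ)/def2-SVP, 20.3 kcal/mol, to ωB97M-V/def2-TZVP, 19.9 kcal/mol. Among the 355 steps of its class computed alike the median move is -0.4 kcal/mol; between -1.0 kcal/mol and +0.8 kcal/mol lie eight of ten: this step lies inside that span. Between B3LYP-D3(BJ)/def2-SVP and ωB97M-V/def2-TZVP the class's median move is small, -0.4 kcal/mol: on a next step of this class computed alike it is the allowance that counts: 1.2 kcal/mol around the barrier at B3LYP-D3(BJ)/def2-SVP with the median added, as in eight of ten or more of these steps. For this step the sum is 19.9 kcal/mol and the barrier at ωB97M-V/def2-TZVP 19.9 kcal/mol: 0.0 kcal/mol apart, within the allowance.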